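Which bonds have to be made and broken in this step, and what sits at the reacting atoms: `COC(OC)/[C:7](=[N:5]\C)[O:8][c:6]1ccccc1>>COC(OC)[C:7]([N:5](C)[c:6]1ccccc1)=[O:8]`?

The step drawn here, read from left to right, is a Chapman rearrangement. The bond to be made is C6-N5, and the bond to be broken is C6-O8. Take the reactant, `C/[N:5]=[C:7](/[O:8][c:6]1ccccc1)C(OC)OC`, an aryl imidate. Its C7 has three partners: O8 by a single bond, N5 by a double bond, and the central carbon of a dimethoxymethyl group, which holds one hydrogen and two methoxy groups. O8 links C7 to C6, and C6 is a carbon of a phenyl ring that bears no other substituent, with a ring carbon carrying hydrogen on either side of it. N5 has a methyl group as its one further partner.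

Now look at the product, `COC(OC)[C:7](=[O:8])[N:5](C)[c:6]1ccccc1`, an amide. C6 passes from O8 to N5, two atoms that share C7 as a neighbour. N5 now has three partners: C7, its methyl group and C6 of the phenyl ring. O8 has C7 as its sole partner. O8-C7 rises to a double bond, and C7-N5 drops to a single bond. Neither structure carries a formal charge on any atom.

The zero of every barrier is the reactant at its lowest located minimum; barriers are told in electronic energy, at B3LYP-D3(BJ)/def2-SVP; nothing was optimised in a solvent model: the gas-phase geometries are kept, and the energy in such a model is computed on them as they are. For this step a barrier of 41.1 kcal/mol in the gas phase stands beside one of 40.3 kcal/mol in a conductor-like polarizable continuum model of toluene, a shift of -0.8 kcal/mol with the change of medium. Taking the 151 counted steps of the class together, the shift of the barrier has -1.1 kcal/mol as its median and -1.9 kcal/mol to -0.6 kcal/mol as the span of eight in ten; this step is one of the counted; it lies within that span. Should a further step of the class come up, the estimate of the barrier in the conductor-like model of toluene is the value in the gas phase less 1.1 kcal/mol, in most cases within 0.8 kcal/mol (so far does the span reach from its median); the margin tells how well the one medium's barrier can stand in for the other's, nothing on the continuum model's accuracy; with 0.8 kcal/mol of margin on 1.1 kcal/mol, eight cases of ten share the sign of the shift, while its size runs from -1.9 kcal/mol to -0.6 kcal/mol. Carried out on this step, the rule gives 41.1 kcal/mol less 1.1 kcal/mol, that is 40.0 kcal/mol; the barrier computed in the conductor-like model of toluene is 40.3 kcal/mol, so that 0.3 kcal/mol lies between the two, inside the margin; the barrier in the gas phase, left as it is, lies 0.8 kcal/mol from the value computed in the conductor-like model of toluene.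

How often such an estimate holds was counted on some computed cases of the class; for further cases it may hold less often.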